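The question is which bonds change in the step `C[c:5]1[n:10][cH:4][cH:2][n:7][n:9]1.CC(=O)N(C)[CH:11]=[CH2:6]>>CC(=O)N(C)[C@@H:11]1[C@:5]2(C)[N:10]=[CH:4][C@@H:2]([N:7]=[N:9]2)[CH2:6]1`, and what margin a further step of its class calls for. In the ring of `C[c:5]1[n:10][cH:4][cH:2][n:7][n:9]1`, a triazine, a methyl group sits on C5, which stands between N9 and N10, while C2 carries a hydrogen and stands between N7 and C4. In `[CH2:6]=[CH:11]N(C)C(C)=O`, C11 carries a nitrogen that also bears a methyl and an acetyl group, and C6 is a methylene end. The step drawn here, read from left to right, is a Diels-Alder reaction of an azine with an alkene. Two new bonds appear on the product side: C5-C11 forms at the methyl-bearing carbon, and C2-C6 forms at the ring carbon with the hydrogen. C11-C6 drops to a single bond. In the ring, C5-N9, N7-C2, C5-N10 and C4-C2 drop to single bonds, while N9-N7 and N10-C4 each rise to a double bond. The product, `CC(=O)N(C)[C@H:11]1[CH2:6][C@H:2]2[CH:4]=[N:10][C@:5]1(C)[N:9]=[N:7]2`, is one bicyclic molecule with C5 and C2 as bridgeheads, linked by N10 and C4, by N9 and N7, and by C11 and C6. No bond is drawn as broken, and every atom of both reactants stands in this product. C5 now has four single bonds, to the methyl carbon, N9, N10 and C11. By reaction energy is meant the difference between the separate, relaxed molecules of the two sides; the comparison is of electronic energies in the gas phase; only the level of the energy changes: the geometries are those of B3LYP-D3(BJ)/def2-SVP. From B3LYP-D3(BJ)/def2-SVP to ωB97M-V/def2-TZVP this step's reaction energy goes from -9.0 kcal/mol to -12.9 kcal/mol: a shift of -3.9 kcal/mol. Over 586 counted steps of this class, the shift has its median at -3.8 kcal/mol; -5.1 kcal/mol to -2.7 kcal/mol holds eight of ten; among those counted, this step lies inside that span. On a further step of the class, take 3.8 kcal/mol off the value at B3LYP-D3(BJ)/def2-SVP, and the result estimates its reaction energy at ωB97M-V/def2-TZVP, usually to within 1.3 kcal/mol (how far the span above reaches from its median); the margin tells how well the one level can stand in for the other in this class, not how accurate either is. Worked on this step, -9.0 kcal/mol less 3.8 kcal/mol makes -12.8 kcal/mol; at ωB97M-V/def2-TZVP the calculation gives -12.9 kcal/mol; 0.1 kcal/mol apart, inside the margin.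

How often such an estimate holds was counted on some computed cases of the class; for further cases it may hold less often.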